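Let's begin with what stays the same in both reactions: the five-membered ring, the reacting atoms and one water molecule. Here is the methoxycarbonyl case as drawn: `COC(=O)c1c[c:4](=[O:2])[nH:7]o1.[OH2:9]>>COC(=O)c1c[c:4]([OH:2])[n:7]o1.[OH2:9]`. You can read the rest off the drawing. The ring carries the carbonyl oxygen O2 on C4 and the hydrogen H7 on the neighbouring nitrogen N7. Water hands H9 to O2 and takes up H7: H7-O9 and O2-H9 form, and H7-N7 and O9-H9 break.

What is changed? Only the group on the ring carbon bonded to the ring oxygen: methoxycarbonyl in `COC(=O)c1c[c:4](=[O:2])[nH:7]o1`, tert-butyl in `CC(C)(C)c1c[c:4](=[O:2])[nH:7]o1`. That carbon is none of the reacting atoms, and it is bonded to neither C4 nor N7. Does a group out there reach the barrier at all? And if it does, which of the four bonds shows it?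

Energies are given in electronic energy at ωB97M-V/def2-TZVP//B3LYP-D3(BJ)/ma-def2-SVP (with p functions on hydrogen) in a conductor-like polarizable continuum model of water and a barrier is counted from the complex of the two partners, unless something else is named; the geometries were optimised in that medium too. In the calculation, going from the methoxycarbonyl member to the tert-butyl member raises the barrier in electronic energy above the complex of the two partners at ωB97M-V/def2-TZVP//B3LYP-D3(BJ)/ma-def2-SVP (with p functions on hydrogen) in a conductor-like polarizable continuum model of water by 2.2 kcal/mol, from 14.2 kcal/mol to 16.4 kcal/mol.

What do you find at the two transition states? The bond orders are of Wiberg's kind, in the IAO basis, at B3LYP-D3(BJ)/ma-def2-SVP (with p functions on hydrogen). Begin with O2, the atom where H9 arrives. How long is O2-H9? O2-H9 at the transition state of the tert-butyl member, 1.43 Å, is shorter than that bond at the transition state of the methoxycarbonyl member, 1.53 Å, and the share of its change in bond order that O2-H9 has made at the transition state of the methoxycarbonyl member, 23%, is smaller than that at the transition state of the tert-butyl member, 30%. Now look at the bond that H9 is leaving: O9-H9 at the transition state of the methoxycarbonyl member, 1.05 Å, is shorter than that bond at the transition state of the tert-butyl member, 1.09 Å. For that bond, O9-H9 has covered 25% of the way to its product bond order at the transition state of the methoxycarbonyl member, and O9-H9 has covered 30% of the way to its product bond order at the transition state of the tert-butyl member. Within the tert-butyl member, O9-H9 and O2-H9 are about equally far along at the transition state of the tert-butyl member.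

And H7, on its way from N7 to O9? The two members are about the same in the H7-O9 distance, the H7-N7 distance, the share of its change in bond order that H7-O9 has made and the share of its change in bond order that H7-N7 has made, all at the transition state. How does H7-N7 stand against O2-H9 inside each member? At the transition state of the methoxycarbonyl member, O2-H9 is less advanced than H7-N7, and H7-N7 is further along than O2-H9 at the transition state of the tert-butyl member.

Where does the step end? By the calculation, the reaction energy in electronic energy between the minima at the two ends of the path at ωB97M-V/def2-TZVP//B3LYP-D3(BJ)/ma-def2-SVP (with p functions on hydrogen) in a conductor-like polarizable continuum model of water for the tert-butyl member, -1.9 kcal/mol, is higher than that for the methoxycarbonyl member, -4.4 kcal/mol.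

Does the O2-H9 distance at the transition state go along with the barrier here?

In this pair the lower barrier in electronic energy above the complex of the two partners at ωB97M-V/def2-TZVP//B3LYP-D3(BJ)/ma-def2-SVP (with p functions on hydrogen) in a conductor-like polarizable continuum model of water goes with the longer O2-H9 distance at the transition state.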